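In `COC/[CH:9]=[CH:4]/[CH:7]=[CH:5]/C.FC[CH:2]=[O:6]>>COC[C@H:9]1[CH:4]=[CH:7][C@@H:5](C)[O:6][C@H:2]1CF`, a methoxymethyl group sits on C9, one end of the diene, and a methyl group sits on C5, the other end, with C4 and C7 between them. The aldehyde carries a fluoromethyl group on its carbon C2, which is joined to the oxygen O6. As drawn, from left to right, this step is a hetero-Diels-Alder reaction of a diene with a heterodienophile. Two bonds form, C9-C2 and C5-O6, and the drawn product has a ring of six atoms. C4-C7 rises to a double bond, C9-C4 and C7-C5 drop to single bonds, and C2-O6 drops to a single bond.

The saddle point and the minima on both sides were optimised at B3LYP-D3(BJ)/def2-SVP. At that saddle point the reacting atoms form a ring of six atoms, and the shape is endo. Every other level in this discussion is a single point on those geometries. What height does the barrier take at this saddle point? How far does the number differ from one level to another, and what does the dispersion term do to it?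

The level is B3LYP-D3(BJ)/def2-SVP in the gas phase, the energies are given in electronic energy and a barrier is counted from the separated molecules, unless something else is named. Begin with the dispersion term. At B3LYP-D3(BJ)/def2-SVP, in electronic energy, the D3(BJ) dispersion term lowers the barrier, counted from the separated molecules, by 9.6 kcal/mol. The next change is one of basis set. With B3LYP-D3(BJ)/def2-SVP as the reference, B3LYP-D3(BJ)/6-31G(d)//B3LYP-D3(BJ)/def2-SVP moves the barrier, counted from the separated molecules, by no more than 1.0 kcal/mol, in electronic energy in the gas phase: the two values count as about the same. A second change of basis set comes after it. With B3LYP-D3(BJ)/def2-SVP as the reference, B3LYP-D3(BJ)/def2-TZVP//B3LYP-D3(BJ)/def2-SVP gives a barrier, counted from the separated molecules, that is 4.9 kcal/mol higher, in electronic energy in the gas phase.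

Now the barriers themselves, in the same order of levels. Level after level on the same structures (the saddle point and the minima on both sides, from B3LYP-D3(BJ)/def2-SVP), the barrier in electronic energy above the separated molecules in the gas phase reads 13.3 kcal/mol at B3LYP-D3(BJ)/def2-SVP, 22.9 kcal/mol at B3LYP/def2-SVP, 12.3 kcal/mol at B3LYP-D3(BJ)/6-31G(d) and 18.2 kcal/mol at B3LYP-D3(BJ)/def2-TZVP.

There remains the other end of the step, with the separated diene and aldehyde on one side and the relaxed ring `COC[C@H]1C=C[C@@H](C)O[C@H]1CF` on the other. For the step as a whole, the calculation finds a -30.5 kcal/mol reaction energy in electronic energy between the separate, relaxed molecules of the two sides at B3LYP-D3(BJ)/def2-SVP in the gas phase. Beside it stands a -22.1 kcal/mol reaction energy in electronic energy between the separate, relaxed molecules of the two sides at B3LYP/def2-SVP//B3LYP-D3(BJ)/def2-SVP in the gas phase. The two single points with the other basis sets give a -30.2 kcal/mol reaction energy in electronic energy between the separate, relaxed molecules of the two sides at B3LYP-D3(BJ)/6-31G(d)//B3LYP-D3(BJ)/def2-SVP in the gas phase and a -22.7 kcal/mol reaction energy in electronic energy between the separate, relaxed molecules of the two sides at B3LYP-D3(BJ)/def2-TZVP//B3LYP-D3(BJ)/def2-SVP in the gas phase. Outside that comparison, ωB97M-V/def2-TZVP, which benchmarks usually find more accurate, gives this step a barrier of 19.1 kcal/mol and a reaction energy of -31.8 kcal/mol on the same geometries.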